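`[CH:6]#[N+:8][NH-:5].C/[CH:2]=[CH:7]/C=O>>C[C@H:2]1[CH:6]=[N:8][NH:5][C@@H:7]1C=O`

`[CH:6]#[N+:8][NH-:5].C/[CH:2]=[CH:7]/C>>C[C@@H:2]1[CH:6]=[N:8][NH:5][C@H:7]1C`

The two reactions shown share their class: either one, taken from left to right as drawn, is a 1,3-dipolar cycloaddition of a nitrile imine to an alkene.

One group separates the two structures: the formyl member has a formyl group on C7 where the methyl member has a methyl group. On the left-hand side of each reaction stand two molecules: the nitrile imine, with a positive charge on N8, a negative charge on N5 and a triple bond C6-N8, and an alkene whose double bond is C2-C7. On the right-hand side stands one neutral molecule, a five-membered ring running C2, C6, N8, N5, C7. In both reactions the right-hand side has two bonds that the left-hand side lacks: C6-C2 forms and N5-C7 forms. C6-N8 drops to a double bond and C2-C7 drops to a single bond. No bond is gone outright. The changed group sits directly on C7, an atom whose bonds change, on both sides: on an alkene carbon at the left, on the ring carbon bonded to N5 at the right.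

Lower means further towards the negative; at 1.0 kcal/mol or less apart, two reaction energies are too close to call; both reaction energies are defined alike: the difference between the separate, relaxed molecules of the two sides, with the left-hand side subtracted; reactants and products keep their gas-phase structures, and the solvent model is applied to these in a single-point calculation; neither the kind of energy nor the level changes: each number is an electronic reaction energy at B3LYP-D3(BJ)/def2-SVP. In the gas phase, -57.2 kcal/mol is computed as the reaction energy of the formyl member, -62.3 kcal/mol as that of the methyl member; the methyl member's reaction energy is the lower of the two, by 5.1 kcal/mol. For the reaction energy in a conductor-like polarizable continuum model of acetonitrile the calculation returns -54.9 kcal/mol for the formyl member and -61.4 kcal/mol for the methyl member, so that the methyl member lies 6.5 kcal/mol lower. Run the methyl member's reaction forwards and the formyl member's backwards, on paper: the energy of that exchange is the methyl member's reaction energy less the formyl member's. The shifts from the gas phase to the conductor-like model of acetonitrile are +2.3 kcal/mol (the formyl member) and +0.9 kcal/mol (the methyl member): the difference goes from -5.1 kcal/mol to -6.5 kcal/mol, a change of 1.4 kcal/mol. For 149 pairs from 178 reactions of the class, the median shift of a reaction energy is 1.1 kcal/mol in size, the median change of a difference 0.8 kcal/mol; eight in ten differences change by 1.2 kcal/mol or less; ranking is possible in the gas phase for 101 pairs: in the conductor-like model of acetonitrile the ranking comes out the same in 87, opposite in none, too close to call in 14; this pair is part of that count. On a further pair from this class, no correction is applied: the difference in the gas phase is taken over in the conductor-like model of acetonitrile, and eight times out of ten that misses by 1.2 kcal/mol or less; in 87 of the 101 ranked pairs the lower member stays the same; one reaction energy alone shifts by 1.1 kcal/mol in the median, more than the 0.8 kcal/mol of a difference but short of double; the 1.2 kcal/mol reflects how the differences scatter, not how accurate the continuum model is. This pair's own difference changes by 1.4 kcal/mol between the two settings, outside the rule's 1.2 kcal/mol; the methyl member stays the lower member, in the gas phase and in the conductor-like model of acetonitrile.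

How often such an estimate holds was counted on some computed cases of the class; for further cases it may hold less often.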